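I start with what sits on the reacting atoms. `Brc1ccc[n:1]c1` is a six-membered ring that bears a bromine. Its ring nitrogen is N1, and the bromine stands on a ring carbon one atom removed from N1. In `[O:9]=[C:8]([O:5][OH:2])C1CC1`, C8 carries a cyclopropyl group, a double bond to O9 and a single bond to O5. O5 is bonded to O2, and O2 carries H2. I write the step down: `Brc1ccc[n:1]c1.C1CC1[C:8](=[O:9])[O:5][OH:2]>>Brc1ccc[n+:1]([O-:2])c1.C1CC1[C:8]([OH:9])=[O:5]`. The step drawn here, read from left to right, is an oxidation of a pyridine at nitrogen to its N-oxide by a peracid.

I read the changes off the two sides. N1-O2 forms. H2-O9 forms. O2-H2 breaks. O2-O5 breaks. C8-O9 drops to a single bond, and O5-C8 rises to a double bond.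

Now the expectations from the structures alone. The forecaster pictured the lone pair of N1 attacking O2 along the axis of O2-O5. It reasoned that H2 would pass to O9 as O2-O5 stretched, so that the leaving fragment would be a neutral acid. The forecaster argued that the gas phase would leave a separated charge unstabilised without that handover. The forecaster concluded that the path would run in one stage through a single saddle. The forecaster reasoned that the bromine would make N1 a weaker nucleophile. It reasoned that the cyclopropyl group would make the peroxide a slightly less eager oxygen donor. Both effects should push the barrier upward. The forecaster reasoned that O2 would become acidic enough to release H2 only with O2-O5 substantially broken and N1-O2 substantially formed. So O2-O5 should change before O2-H2. The transition state should be central, roughly midway along the path.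

I turn to the calculation. The level is B3LYP-D3(BJ)/def2-SVP in the gas phase, the energies are given in electronic energy and a barrier is counted from the complex of the two partners, unless something else is named. I want the bonds gauged too. By bond order is meant the Wiberg bond order in the IAO basis, by charge the IAO charge.

Where does the transition state lie? The transition state comes at 48% of the stretch of the path in which the bonds change. The blind forecast that the transition state would be central does not hold: at the transition state the four forming and breaking bonds stand, on average, at 31% of their change in bond order; under 40% counts as early and over 60% as late, so it is early; the per cent of the stretch measures something else, the place on the way.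

How high is the saddle? The calculation offers a barrier of 32.7 kcal/mol at ωB97M-V/def2-TZVP//B3LYP-D3(BJ)/def2-SVP in the gas phase, in electronic energy, above the complex of the two partners. Beside it stands a barrier of 27.0 kcal/mol at B3LYP-D3(BJ)/def2-SVP in the gas phase, in electronic energy, above the complex of the two partners. The blind forecast of 14.0 kcal/mol for the barrier in electronic energy above the complex of the two partners at B3LYP-D3(BJ)/def2-SVP in the gas phase turned out 13.0 kcal/mol too low.

I look at N1-O2 and O2-O5: once 50% of the stretch of the path in which the bonds change lies behind, the electronic energy at B3LYP-D3(BJ)/def2-SVP in the gas phase has come to 26.9 kcal/mol above the complex of the two partners; N1-O2 measures 1.78 Å (bond order 0.53), H2-O9 measures 1.56 Å (0.19), O2-H2 measures 1.02 Å (0.67), O2-O5 measures 1.92 Å (0.42).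

Do the bonds change together or one after the other? The blind forecast that O2-O5 would change before O2-H2 along the path holds: along the path O2-H2 lags behind O2-O5. O2-O5 has made half of its change by 43% of the stretch of the path in which the bonds change, and O2-H2 has made half of its change by 87% of that stretch. For the shape of the path, the blind forecast that the path would run in one stage holds: along the path the bonds change in one stage.

Now H2, between O2 and O9: once 100% of the stretch of the path in which the bonds change lies behind, the electronic energy at B3LYP-D3(BJ)/def2-SVP in the gas phase has come to 3.9 kcal/mol below the complex of the two partners; N1-O2 measures 1.37 Å (bond order 1.15), H2-O9 measures 1.03 Å (0.66), O2-H2 measures 1.51 Å (0.20), O2-O5 measures 2.29 Å (0.02).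

The point at 100% of that stretch is not the path's end: its energy stands 23.5 kcal/mol above the minimum at the product end of the path. The calculation gives a reaction energy of -27.4 kcal/mol at B3LYP-D3(BJ)/def2-SVP in the gas phase, in electronic energy, between the minima at the two ends of the path.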